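`C=CC[N+:9](=[CH2:1])[O-:5].CCO[C:6]#[CH:3]>>C=CC[N:9]1[CH2:1][C:6](OCC)=[CH:3][O:5]1`

`C=CC[N+:9](=[CH2:1])[O-:5].C[C:6]#[CH:3]>>C=CC[N:9]1[CH2:1][C:6](C)=[CH:3][O:5]1`

Read from left to right, both reactions drawn here are of one class: each is a 1,3-dipolar cycloaddition of a nitrone to an alkyne.

Both reactions start from one and the same nitrone, and both use the same atoms of it: C1, a methylene end doubly bonded to N9, and O5, singly bonded to N9. N9 carries a formal positive charge and an allyl group, O5 a formal negative charge. The partner in each case is a terminal alkyne with the triple bond C6-C3, and C3 bears a hydrogen. In both reactions two bonds form: C1-C6 and O5-C3. Nothing breaks outright in the drawing; C1-N9 drops to a single bond, and C6-C3 goes from triple to double. The double bond of the allyl group stands unchanged on both sides of the arrow. The one group that is changed sits on C6, an atom that gains a bond. The ethoxy member has an ethoxy group joined to C6 through its oxygen, and its alkyne is ethoxyethyne; the methyl member has a methyl group on C6, and its alkyne is propyne. Each product is a neutral five-membered ring running N9, C1, C6, C3, O5 and back to N9, with the allyl group on N9 and the member's own group on C6.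

The two barriers have the same kind of zero: the separated molecules; the barriers are given in electronic energy, in the gas phase; at 1.0 kcal/mol or less a gap counts as too close to call; each structure is the one optimised at B3LYP-D3(BJ)/def2-SVP, whatever the level of its energy.

At B3LYP/def2-SVP one finds a barrier of 14.3 kcal/mol for the ethoxy member and of 16.4 kcal/mol for the methyl member; the gap is 2.1 kcal/mol, and the lower barrier is the ethoxy member's.

At B3LYP-D3(BJ)/def2-SVP the calculation gives 8.4 kcal/mol for the ethoxy member and 10.3 kcal/mol for the methyl member; the gap is 1.9 kcal/mol, and the lower barrier is the ethoxy member's.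

The barriers move by -5.9 kcal/mol for the ethoxy member and by -6.1 kcal/mol for the methyl member between B3LYP/def2-SVP and B3LYP-D3(BJ)/def2-SVP; the gap between the two, counted as the methyl member's barrier less the ethoxy member's, changes from +2.1 kcal/mol to +1.9 kcal/mol, by 0.2 kcal/mol.

For the 266 pairs counted in this class, which 274 reactions make up, the same change of level moves a barrier by 7.4 kcal/mol in the median and a pair's gap by 0.6 kcal/mol, sizes without sign; eight of ten gaps move by 1.1 kcal/mol or less; the order that is called at B3LYP/def2-SVP, in 181 pairs, stands at B3LYP-D3(BJ)/def2-SVP in 157, is turned round in 2 and is too close to call in 22; the count takes in this pair too.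

If a further pair of this class is in question, carry the gap over from B3LYP/def2-SVP to B3LYP-D3(BJ)/def2-SVP unchanged and allow 1.1 kcal/mol, which covers eight cases of ten; the barriers themselves move at least twice as far: 7.4 kcal/mol in the median against 0.6 kcal/mol; these numbers leave aside how near either level comes to the truth.

With 0.2 kcal/mol, the move of this pair's gap lies within the allowance of 1.1 kcal/mol; the ethoxy member has the lower barrier at B3LYP/def2-SVP and at B3LYP-D3(BJ)/def2-SVP alike: the order holds.

How often such an estimate holds was counted on some computed cases of the class; for further cases it may hold less often.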